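What sits on the reacting atoms? You can read that straight off the reaction as drawn: `CCC[C:1]#[N+:6][CH-:9][C:2](OC)=[O:4]>>CCC[c:1]1[n:6][cH:9][c:2](OC)[o:4]1`. The step drawn here, read from left to right, is a ring closure of a C-acyl nitrile ylide to an oxazole. On the left, C1 carries a propyl group and is triply bonded to N6, which bears the formal plus charge. N6 is joined to C9, a carbon with one hydrogen and the formal minus charge. C9 is joined to C2, the carbon of a methyl ester group: C2 carries a methoxy group and is doubly bonded to O4. And on the right? You see the oxazole, a five-membered ring with one nitrogen and one oxygen in it. Its ring atoms run C1, N6, C9, C2, O4. Which bond is new? C1-O4 forms and closes the ring. Which bonds are gone? No link between two atoms breaks as drawn; the changes lie in the bond orders. Write the ring with localised bonds: C2-O4 drops to a single bond, C9-C2 rises to a double bond, and C1-N6, triple on the left, is a double bond on the right. The formal charges on N6 and C9 belong to the left side alone. The two levels differ in how the energy is computed, not in the structures: the geometries are those of B3LYP-D3(BJ)/def2-SVP; reaction energies are differences between the reactant and the product, each at its lowest located minimum; all energies are electronic energies in the gas phase. At B3LYP-D3(BJ)/def2-SVP this step's reaction energy is -19.1 kcal/mol; at B3LYP-D3(BJ)/def2-TZVP it is -17.5 kcal/mol, a shift of +1.6 kcal/mol. For this class (54 counted steps), the shift has a median of +2.3 kcal/mol, eight of ten from +1.6 kcal/mol to +3.0 kcal/mol; among those counted, this step lies at the lower end of that span. For a further step in this class, its reaction energy at B3LYP-D3(BJ)/def2-SVP plus 2.3 kcal/mol stands for the one at B3LYP-D3(BJ)/def2-TZVP, usually to within 0.7 kcal/mol, that span's farthest reach from its median; it is the shift's spread that the margin measures: how near either level comes to the true value is another matter. This step by the rule: -19.1 kcal/mol plus 2.3 kcal/mol comes to -16.8 kcal/mol; at B3LYP-D3(BJ)/def2-TZVP the calculation gives -17.5 kcal/mol; the two values lie 0.7 kcal/mol apart, inside the margin; if the 2.3 kcal/mol is left out, the gap comes to 1.6 kcal/mol.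

How often such an estimate holds was counted on some computed cases of the class; for further cases it may hold less often.

With the geometries unchanged, a better level, ωB97M-V/def2-TZVP, gives this step a reaction energy of -27.3 kcal/mol.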